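Two bonds have to be made in the step `C=C/[CH:2]=[N+:3](/C)[O-:7].O=C/[CH:1]=[CH:6]/C(F)(F)F>>C=C[C@@H:2]1[N:3](C)[O:7][C@H:1](C=O)[C@H:6]1C(F)(F)F`, namely C2-C6 and O7-C1. No bond breaks as drawn, but C2-N3 drops to a single bond, and C6-C1 drops to a single bond. As drawn, from left to right, this step is a 1,3-dipolar cycloaddition of a nitrone to an alkene.

In one reactant, C2 carries a vinyl group and is double-bonded to N3, which also carries a methyl group and O7. The atoms C2 and O7 are the two ends of this three-atom unit. The other reactant has the double bond C6-C1, where C1 bears the formyl group and C6 the trifluoromethyl group. The new bonds tie C2 to C6 and O7 to C1, so a ring closes. The drawn product holds a ring of five atoms, running C2, N3, O7, C1, C6. On that ring, C2 keeps its vinyl group, N3 its methyl group, C1 its formyl group and C6 its trifluoromethyl group. The transition state studied here is exo, with formyl as the reference group, and s-cis: the oxygen of the formyl group on C1 lies on the same side of its bond to C1 as the double bond C6-C1.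

Following the path calls for two conventions. Energies are given in electronic energy at B3LYP-D3(BJ)/def2-SVP in the gas phase and a barrier is counted from the complex of the two partners, unless something else is named. By bond order is meant the Wiberg bond order in the IAO basis. Three things remain open: the place of the transition state on the path, the state of the two forming bonds there, and the height of the climb.

Where does the transition state lie? The transition state is reached at 51% of the stretch of the path in which the bonds change. At that point the atoms to watch are C2 and C6, and O7 and C1. 51% into the stretch of the path in which the bonds change, the electronic energy at B3LYP-D3(BJ)/def2-SVP in the gas phase stands at 15.7 kcal/mol above the complex of the two partners; C2-C6 is 2.01 Å long (bond order 0.50), O7-C1 is 2.11 Å long (0.36). How far have the two forming bonds changed at the transition state? At the transition state the two forming bonds stand, on average, at 44% of their change in bond order; under 40% counts as early and over 60% as late, so it is central; the per cent of the stretch measures something else, the place on the way. How high is the climb to it? The calculation puts it at a barrier of 15.7 kcal/mol at B3LYP-D3(BJ)/def2-SVP in the gas phase, in electronic energy, above the complex of the two partners. The same transition state carries a barrier of 17.5 kcal/mol at ωB97M-V/def2-TZVP//B3LYP-D3(BJ)/def2-SVP in the gas phase, in electronic energy, above the complex of the two partners. The path runs in one stage.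

Beyond the transition state, C2-C6 and O7-C1 are again the bonds to look at. 98% into the stretch of the path in which the bonds change, the electronic energy at B3LYP-D3(BJ)/def2-SVP in the gas phase stands at 2.0 kcal/mol below the complex of the two partners; C2-C6 is 1.60 Å long (bond order 0.91), O7-C1 is 1.56 Å long (0.86). The point at 98% of that stretch is not the path's end: its energy stands 7.1 kcal/mol above the minimum at the product end of the path. The step comes with a -9.1 kcal/mol reaction energy at B3LYP-D3(BJ)/def2-SVP in the gas phase, in electronic energy, between the minima at the two ends of the path. For steps much like this one the more reliable ωB97M-V/def2-TZVP puts the reaction energy about 9 kcal/mol lower than B3LYP-D3(BJ)/def2-SVP does, which would make it about -18 kcal/mol for this step.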